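`C[C@@H:8](O)[N@@H+:5](C)[O-:7]`

C8-O7 forms and C8-N5 breaks. Those are the two changes I have to account for, and I start from the drawing.

The reactant is `C[C@@H:8](O)[N@@H+:5](C)[O-:7]`. N5 carries a formal positive charge, a hydrogen, a methyl group and O7. O7 carries the formal negative charge and is bonded to N5 alone. C8 sits on N5 and holds a methyl group and a hydroxyl group. The product is `C[CH:8](O)[O:7][NH:5]C`. Now O7 stands between C8 and N5, and both formal charges are gone. The bond between N5 and O7 is drawn single on both sides. I leave it alone. In short, the carbon group on N5 moves over to the neighbouring oxygen.

That settles what happens. What is open is the cost. How high is the saddle point above the reactant minimum? And how does that number differ when the same structures are evaluated at another level?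

I need a convention before any energy: what follows is electronic energy at B3LYP-D3(BJ)/def2-SVP in the gas phase wherever nothing else is named, with each barrier counted from the minimum at the reactant end of the path. The saddle point and the minima on both sides were optimised at that level. Every other level is a single point on those structures.

I begin with the geometry's own level. The migration carries a barrier of 51.7 kcal/mol in electronic energy above the minimum at the reactant end of the path at B3LYP-D3(BJ)/def2-SVP in the gas phase. For the two ends of the path I note a -20.9 kcal/mol reaction energy in electronic energy between the minima at the two ends of the path at B3LYP-D3(BJ)/def2-SVP in the gas phase.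

Next I take away the dispersion term and keep the basis set. What does that give? The calculation finds a barrier of 50.9 kcal/mol in electronic energy above the minimum at the reactant end of the path at B3LYP/def2-SVP//B3LYP-D3(BJ)/def2-SVP in the gas phase. As for the shift, set against B3LYP-D3(BJ)/def2-SVP, B3LYP/def2-SVP//B3LYP-D3(BJ)/def2-SVP moves the barrier, counted from the minimum at the reactant end of the path, by 0.8 kcal/mol, which counts as about the same, both in electronic energy in the gas phase. The ends of the path are joined by a -22.3 kcal/mol reaction energy in electronic energy between the minima at the two ends of the path at B3LYP/def2-SVP//B3LYP-D3(BJ)/def2-SVP in the gas phase.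

Two levels are still open, and both use the other basis set. For the next one I get a barrier of 57.1 kcal/mol in electronic energy above the minimum at the reactant end of the path at M06-2X/def2-TZVP//B3LYP-D3(BJ)/def2-SVP in the gas phase. Set against B3LYP-D3(BJ)/def2-SVP, M06-2X/def2-TZVP//B3LYP-D3(BJ)/def2-SVP raises the barrier, counted from the minimum at the reactant end of the path, by 5.4 kcal/mol, both in electronic energy in the gas phase. Its companion number is a -17.6 kcal/mol reaction energy in electronic energy between the minima at the two ends of the path at M06-2X/def2-TZVP//B3LYP-D3(BJ)/def2-SVP in the gas phase.

One level remains. Here the single points yield a barrier of 53.9 kcal/mol in electronic energy above the minimum at the reactant end of the path at ωB97M-V/def2-TZVP//B3LYP-D3(BJ)/def2-SVP in the gas phase. Between the minima there is a -18.1 kcal/mol reaction energy in electronic energy between the minima at the two ends of the path at ωB97M-V/def2-TZVP//B3LYP-D3(BJ)/def2-SVP in the gas phase. I close with the shift: set against B3LYP-D3(BJ)/def2-SVP, ωB97M-V/def2-TZVP//B3LYP-D3(BJ)/def2-SVP raises the barrier, counted from the minimum at the reactant end of the path, by 2.3 kcal/mol, both in electronic energy in the gas phase.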